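`C[S@@:2](=[O:7])[C:1](C)(CC(F)F)[CH3:3]`

Start with what sits on the atoms. S2 carries a methyl group and the doubly bonded O7, and it is joined to C1. C1 is a quaternary carbon: besides S2 it holds a methyl group, a difluoroethyl chain and C3. C3 is itself a methyl carbon, and H3 is one of its three hydrogens. Both fluorines sit on the end carbon of the chain.

The reaction as drawn: `C[S@@:2](=[O:7])[C:1](C)(CC(F)F)[CH3:3]>>C[S:2][OH:7].C[C:1](CC(F)F)=[CH2:3]`.

Reading the two sides against each other, H3 moves from C3 to O7, so H3-C3 breaks and H3-O7 forms. C1-S2 breaks as well, S2-O7 drops to a single bond, and C3-C1 rises to a double bond. One product keeps the methyl group on sulfur, with the former H3 now on O7; the other is an alkene with C3 as its methylene end.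

The step drawn here, read from left to right, is a sulfoxide syn elimination.

From the structures one would expect O7 to act as an internal base on H3. The forecaster reasoned that a cyclic arrangement would keep the partners of the changing bonds close. It thought a tertiary carbon-sulfur bond would be comparatively weak, and that this would lower the barrier. The forecaster expected no help from conjugation for the new double bond. The forecaster judged that the difluoroethyl chain would be too remote to do much. It reasoned that the reaction energy would come down to a trade of C1-S2 and H3-C3 against H3-O7 and the new pi bond of C3-C1.

Now the height of the step. What follows is electronic energy at ωB97M-V/def2-TZVP on geometries from B3LYP-D3(BJ)/def2-SVP in the gas phase, with each barrier counted from the reactant at its lowest located minimum, wherever nothing else is named. The saddle point of this step has a barrier that comes to 34.1 kcal/mol above the reactant at its lowest located minimum, in electronic energy at ωB97M-V/def2-TZVP//B3LYP-D3(BJ)/def2-SVP in the gas phase. The blind forecast of 27.0 kcal/mol for the barrier in electronic energy above the reactant at its lowest located minimum at ωB97M-V/def2-TZVP//B3LYP-D3(BJ)/def2-SVP in the gas phase turned out 7.1 kcal/mol too low.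

Next, the same structures under other functionals. On the geometries optimised at B3LYP-D3(BJ)/def2-SVP, the saddle point's and those of the minima on both sides, the barrier in electronic energy above the reactant at its lowest located minimum in the gas phase comes to 22.6 kcal/mol at B3LYP-D3(BJ)/def2-SVP, 24.8 kcal/mol at PBE0-D3(BJ)/def2-SVP, 27.6 kcal/mol at ωB97X-D/def2-SVP and 34.1 kcal/mol at ωB97M-V/def2-TZVP. Two shifts go with that row. With B3LYP-D3(BJ)/def2-SVP as the reference, PBE0-D3(BJ)/def2-SVP//B3LYP-D3(BJ)/def2-SVP gives a barrier, counted from the reactant at its lowest located minimum, that is 2.2 kcal/mol higher, in electronic energy in the gas phase. With B3LYP-D3(BJ)/def2-SVP as the reference, ωB97X-D/def2-SVP//B3LYP-D3(BJ)/def2-SVP gives a barrier, counted from the reactant at its lowest located minimum, that is 5.0 kcal/mol higher, in electronic energy in the gas phase.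

Solvent comes last, with two continuum models for each of two solvents. Going from the gas phase to a conductor-like polarizable continuum model of acetonitrile at B3LYP-D3(BJ)/def2-SVP, in electronic energy, raises the barrier, counted from the reactant at its lowest located minimum, by 1.9 kcal/mol. Going from the gas phase to the SMD (solvation model based on density) continuum model of acetonitrile at B3LYP-D3(BJ)/def2-SVP, in electronic energy, raises the barrier, counted from the reactant at its lowest located minimum, by 1.3 kcal/mol. Then the other solvent. Going from the gas phase to a conductor-like polarizable continuum model of toluene at B3LYP-D3(BJ)/def2-SVP, in electronic energy, moves the barrier, counted from the reactant at its lowest located minimum, by 1.0 kcal/mol: the two values count as about the same. Going from the gas phase to the SMD (solvation model based on density) continuum model of toluene at B3LYP-D3(BJ)/def2-SVP, in electronic energy, moves the barrier, counted from the reactant at its lowest located minimum, by 0.4 kcal/mol: the two values count as about the same.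

Last, where the step leads. The step has a reaction energy of 2.5 kcal/mol between the minima at the two ends of the path, in electronic energy at B3LYP-D3(BJ)/def2-SVP in the gas phase. The path shows a reaction energy of 10.8 kcal/mol between the minima at the two ends of the path, in electronic energy at ωB97M-V/def2-TZVP//B3LYP-D3(BJ)/def2-SVP in the gas phase. The calculation gives a reaction energy of 17.5 kcal/mol between the separate, relaxed molecules of the two sides, in electronic energy at ωB97M-V/def2-TZVP//B3LYP-D3(BJ)/def2-SVP in the gas phase. The blind forecast of 3.0 kcal/mol for the reaction energy in electronic energy between the separate, relaxed molecules of the two sides at ωB97M-V/def2-TZVP//B3LYP-D3(BJ)/def2-SVP in the gas phase turned out 14.5 kcal/mol too low.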